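The bonds to read off `COc1ccc(/C=C/C(=O)OCc2cc(=O)[c:7]([O-:6])co2)cc1.C[CH2:4][Br:1]>>COc1ccc(/C=C/C(=O)OCc2cc(=O)[c:7]([O:6][CH2:4]C)co2)cc1.[Br-:1]` are these: O6-C4 forms and C4-Br1 breaks. The change drawn is a displacement of halide from an alkyl halide by an aryloxide.

I look at the structures before I look at any energy. The substrate has a six-membered ring holding one ring oxygen and one ring carbonyl. C7 is a member of that ring, bonded to the carbonyl carbon, and it bears O6, which carries the formal negative charge. C4 is a methylene carbon bonded to a methyl group and to Br1. The ester chain with its methoxy-substituted aryl group hangs off a ring carbon that is not bonded to C7. The product keeps the ring and the ester chain as drawn, with an ethyl group on O6, and Br1 is a bromide ion. The negative charge of the drawing sits on bromide on the right-hand side. Nothing else in the drawing changes its connections.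

That leaves what a working chemist wants to know. How close are O6 and C4 in the transition structure, and how long is C4-Br1 there? How far has each bond changed? Does C7-O6 feel any of this? Which partner gives up charge? And how large is the barrier?

To keep the terms straight, charges and Wiberg bond orders were computed with GFN2-xTB.

The bromoethane has C4-Br1 at 1.99 Å at the reactant end of the path, and the product has O6-C4 of length 1.43 Å at the product end. Between those two pictures the calculation places O6-C4 at 2.13 Å and C4-Br1 at 2.39 Å at the saddle. Bond orders for these same two bonds come out as O6-C4 with a bond order of 0.27 and C4-Br1 with a bond order of 0.56.

C7-O6 is drawn as a single bond on both sides of the arrow. For that bond the computation returns C7-O6 with a bond order of 1.34.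

Now the question of charge between the two partners. The substrate has given up charge at the saddle point, and the bromoethane has taken up charge at the saddle point.

Last comes the number I care about when planning a reaction. A neural network potential named OrbMol v2 supplied both energies and geometries. One note before the energy: gas-phase electronic energy is meant, measured from the two partners' complex, unless noted. The step comes out with an 11.2 kcal/mol barrier. The barrier belongs to one starting conformer. The potential was trained to match ωB97M-V in def2-TZVPD.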